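`C=C[C:5]#[N+:3][O-:9].CC[C:1]#[C:2]C(=O)OC`

Where do C5-C1 and O9-C2 come from, the two bonds you have to make here? Read them off the step as drawn: `C=C[C:5]#[N+:3][O-:9].CC[C:1]#[C:2]C(=O)OC>>C=C[c:5]1[n:3][o:9][c:2](C(=O)OC)[c:1]1CC`. The step drawn here, read from left to right, is a 1,3-dipolar cycloaddition of a nitrile oxide to an alkyne.

Take the left side. `C=C[C:5]#[N+:3][O-:9]` is the nitrile oxide: C5 is triple-bonded to N3, N3 carries the positive formal charge, and O9, attached to N3, carries the negative one. A vinyl group sits on C5. The partner, `CC[C:1]#[C:2]C(=O)OC`, is the alkyne, with C1 and C2 as its triple-bonded carbons. Which group stands where? C1 bears an ethyl group and C2 bears a methyl ester group. You have two molecules on the left and one on the right, `C=C[c:5]1[n:3][o:9][c:2](C(=O)OC)[c:1]1CC`, an isoxazole, a ring of five atoms that carries no formal charges. What joins the partners? C5-C1 forms between the nitrile oxide carbon and the ethyl-bearing alkyne carbon, and O9-C2 forms between the oxygen and the ester-bearing carbon. And which bonds are gone? No pair of bonded atoms comes apart in this drawing. Write the ring with alternating bonds and you see what is lost instead: C5-N3 drops to a double bond, and C1-C2 drops to a double bond as well.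

The level is B3LYP-D3(BJ)/def2-SVP in the gas phase, for geometries and harmonic frequencies too; each reaction energy is the difference between the separate, relaxed molecules of the two sides: what the product side has, less what the reactant side has; in this class two molecules become one. This step's reaction energy is -80.4 kcal/mol in electronic energy and -75.7 kcal/mol with zero-point energy: a correction of +4.7 kcal/mol. The correction is a change in zero-point energy, the energy that every vibration keeps even at absolute zero: two molecules end as one, so free motion has turned into further vibrations, and the product side holds more zero-point energy. Taking every class together, over 22,029 computed steps in which two molecules become one, none larger than 28 non-hydrogen atoms, the corrections centre on a median of +4.5 kcal/mol, with four in five between +3.4 kcal/mol and +5.6 kcal/mol; a step of an unknown class can go by this: add 4.5 kcal/mol to its electronic reaction energy, give or take 1.1 kcal/mol. That margin comes from the classes counted, most of them cycloadditions, and holds less often outside them. For the 231 steps counted in this class alone the correction has a median of +4.7 kcal/mol and spans +3.9 kcal/mol to +5.1 kcal/mol in four cases of five; this step lies inside that range. With the class known, add 4.7 kcal/mol to a further step's electronic reaction energy to get the one with zero-point energy, with a margin of 0.8 kcal/mol, that range's farthest reach from its median; neither margin says how accurate a reaction energy is at this level: each measures the spread of the correction. On this step, by the count of molecules alone, -80.4 kcal/mol plus 4.5 kcal/mol gives -75.9 kcal/mol, 0.2 kcal/mol from the computed -75.7 kcal/mol: inside the count's margin of 1.1 kcal/mol. With the class's median, -80.4 kcal/mol plus 4.7 kcal/mol, the estimate for this step, -75.7 kcal/mol, meets the computed value to the tenth; here the class's rule comes nearer.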